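`C[c:8]1[n:2][n:1][n:4](-c2ccc(-c3cccc(F)c3)cc2)[n:9]1`

The bonds at issue are C8-N2 and N4-N1, both read from the labelled reaction `C[c:8]1[n:2][n:1][n:4](-c2ccc(-c3cccc(F)c3)cc2)[n:9]1>>C[C:8]#[N+:9][N-:4]c1ccc(-c2cccc(F)c2)cc1.[N:2]#[N:1]`. The step drawn here, read from left to right, is a loss of dinitrogen from a 2-substituted tetrazole to a nitrile imine.

The reactant is a five-membered ring of one carbon and four nitrogens, linked in the order C8, N2, N1, N4, N9 and closed by the bond from N9 back to C8. C8 has three neighbours, N2, N9 and the carbon of a methyl group. N4 has three neighbours as well, N1, N9 and an aryl group. That aryl group is a benzene ring joined at its para position to a second benzene ring, which bears a fluorine meta to the link between the two rings. The reactant carries no formal charge.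

C8-N2 breaks and N4-N1 breaks, and no bond forms as drawn. These two breaks open the ring at two places and release N1 and N2 as a unit. N1-N2, a ring bond in the reactant, is the triple bond of dinitrogen, `N#N`, in the products. The other product, `C[C:8]#[N+:9][N-:4]c1ccc(-c2cccc(F)c2)cc1`, is an open chain. In it C8 has two neighbours, the methyl carbon and N9, and C8-N9 is drawn as a triple bond. N9 bears a formal positive charge. N4, now with N9 and the aryl group as its two neighbours, bears a formal negative charge.

All barriers rest on electronic energies from B3LYP-D3(BJ)/def2-SVP; a barrier is counted from the reactant at its lowest located minimum; no structure was relaxed in a solvent model: each such model acts on the gas-phase geometries as they are. In a conductor-like polarizable continuum model of acetonitrile this step's barrier is 39.6 kcal/mol; in the SMD (solvation model based on density) continuum model of acetonitrile it is 40.3 kcal/mol; the shift with the change of model is +0.7 kcal/mol. Taking the 274 counted steps of the class together, the shifts centre on a median of +1.1 kcal/mol, with eight of ten inside +0.7 kcal/mol to +1.3 kcal/mol; this step, itself counted, lies at the lower edge of that span. Turning to a further step of this class, to get the barrier in the SMD model of acetonitrile, add 1.1 kcal/mol to the one in the conductor-like model of acetonitrile, plus or minus 0.4 kcal/mol (so far does the span reach from its median); the margin is on the shift alone, not on how true either model is. For the step at hand, 39.6 kcal/mol plus 1.1 kcal/mol gives 40.7 kcal/mol; the barrier computed in the SMD model of acetonitrile is 40.3 kcal/mol; the two lie 0.4 kcal/mol apart, inside the margin; had nothing been added, 0.7 kcal/mol would lie between the two.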